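Right, the step as drawn: `C[Si](C)(C)C[C:4]#[N+:2][N-:3][C:6](C1CC1)=[O:1]>>C[Si](C)(C)C[c:4]1[n:2][n:3][c:6](C2CC2)[o:1]1`. One bond has to be made: C4-O1. Nothing has to be broken outright. The rest is rearrangement along the chain. C6-O1 starts double and drops to a single bond. N3-C6 starts single and gains double-bond character. C4-N2 starts triple and ends double, inside the ring. The step drawn here, read from left to right, is a ring closure of an N-acyl nitrile imine to a 1,3,4-oxadiazole.

Now the neighbours. C4 carries a methylene, and that methylene carries the trimethylsilyl group. C6 carries the cyclopropyl group. N2 bears the formal plus charge and N3 the formal minus. O1 is the carbonyl oxygen on C6. The chain runs O1, C6, N3, N2, C4, so the new bond joins its two ends. The product holds a five-membered ring.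

I fix my terms now: the bond orders are of Wiberg's kind, in the IAO basis and the charges are IAO charges, at B3LYP-D3(BJ)/def2-SVP. That leaves me with a short list. How close are O1 and C4 at the transition state? How far has each bond moved there? Which way does charge run between those two atoms? After that comes the height, and then the end point.

Geometry comes first. The saddle point has a single imaginary frequency of 220i cm-1. The optimised structure has C4-O1 at 2.25 Å at the transition state. For scale, I set beside it C4-O1 at 1.37 Å at the product end of the path.

Now the bond orders. The new bond has a bond order of 0.23 for C4-O1 at the transition state, and C4-O1 stands at 18% of its change in bond order. Three of the bonds already present in the chain show a bond order of 1.28 for N3-C6, a bond order of 2.21 for C4-N2 and a bond order of 1.54 for C6-O1. Where does that put the saddle point between the two ends? This is an early transition state. Does the path pause anywhere on the way? Along the path the bonds change in one stage.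

Next, the charges on the two atoms that join. I write down the start: O1 with a charge of -0.52 e at the reactant end of the path and C4 with a charge of 0.11 e. Beside those I put O1 with a charge of -0.49 e at the transition state and C4 with a charge of 0.20 e.

The height is next. Unless something else is named, an energy here is an electronic energy at ωB97M-V/def2-TZVP on geometries from B3LYP-D3(BJ)/def2-SVP in the gas phase and a barrier is counted from the minimum at the reactant end of the path. The calculation gives a barrier that comes to 4.4 kcal/mol in electronic energy above the minimum at the reactant end of the path at ωB97M-V/def2-TZVP//B3LYP-D3(BJ)/def2-SVP in the gas phase. Does a surrounding continuum move the number? With the first model I try, the barrier, counted from the reactant at its lowest located minimum, rises by 1.2 kcal/mol on the way from the gas phase into a conductor-like polarizable continuum model of acetonitrile, at B3LYP-D3(BJ)/def2-SVP, in electronic energy. With the second, the barrier, counted from the reactant at its lowest located minimum, moves by 0.9 kcal/mol on the way from the gas phase into the SMD (solvation model based on density) continuum model of acetonitrile, at B3LYP-D3(BJ)/def2-SVP, in electronic energy: the two values count as about the same.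

Where does the step end? It ends with a reaction energy of -34.9 kcal/mol in electronic energy between the minima at the two ends of the path at ωB97M-V/def2-TZVP//B3LYP-D3(BJ)/def2-SVP in the gas phase.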